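The reaction as drawn is `[CH:8]#[N+:2][CH2-:5].CO/[CH:6]=[CH:4]/C>>CO[C@H:6]1[CH:8]=[N:2][CH2:5][C@@H:4]1C`, and its substituents stand on one partner: a methoxy group on C6 and a methyl group on C4, while C8 and C5 carry hydrogen alone beyond their bonds to N2.

The step drawn here, read from left to right, is a 1,3-dipolar cycloaddition of a nitrile ylide to an alkene.

The ylide `[CH:8]#[N+:2][CH2-:5]` is a chain of three heavy atoms with N2 in the middle and C8 and C5 at its ends. C8 bears one hydrogen and is triple-bonded to N2. N2 carries a formal positive charge and holds no further atom. C5, a methylene end, carries a formal negative charge. The alkene `CO/[CH:6]=[CH:4]/C` is an enol ether whose double bond joins C6 and C4 and is drawn trans. C6 bears the oxygen of the methoxy group and one hydrogen, and C4 bears the methyl group and one hydrogen.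

Two bonds form between the molecules. C8-C6 forms and joins the end of the ylide that bears one hydrogen to the alkene carbon that holds the methoxy group. C5-C4 forms and joins the methylene end to the alkene carbon that holds the methyl group. C6-C4 drops to a single bond.

The product `CO[C@H:6]1[CH:8]=[N:2][CH2:5][C@@H:4]1C` holds a new five-membered ring of C6, C8, N2, C5 and C4, with a double bond between C8 and N2 and neither of the formal charges of the ylide. C8 keeps its hydrogen and C5 its two, and N2 bears no hydrogen. C6 and C4 are now stereocentres, each with its own group and one hydrogen.

In this class two molecules meet at the saddle point; level, geometries and harmonic frequencies: B3LYP-D3(BJ)/def2-SVP, gas phase; both barriers count from the separated molecules.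

The energy that vibrations keep at absolute zero, the zero-point energy, differs between starting point and saddle point: that difference is added.

10.2 kcal/mol in electronic energy, 11.4 kcal/mol with zero-point energy: a correction of +1.2 kcal/mol.

104 reactions counted for the class: a median correction of +1.4 kcal/mol, four in five between +1.0 kcal/mol and +1.6 kcal/mol.

What to try on a further reaction of the class: add 1.4 kcal/mol, allow a margin of 0.4 kcal/mol; at least four cases in five stayed inside that.

Here: 11.6 kcal/mol by the sum, 11.4 kcal/mol by the calculation: 0.2 kcal/mol apart, inside the margin.

How often such an estimate holds was counted on some computed cases of the class; for further cases it may hold less often.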